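Start with the two molecules as drawn, `CC[C:5]#[N+:1][O-:9]` and `CS(=O)(=O)[C:3](C)=[CH2:6]`. What sits on the reacting atoms? C5 carries an ethyl group and is bonded to N1, and N1 carries O9. C3 carries a methyl group and a methylsulfonyl group, while C6 is a bare methylene end. Now read the whole step: `CC[C:5]#[N+:1][O-:9].CS(=O)(=O)[C:3](C)=[CH2:6]>>CC[C:5]1=[N:1][O:9][CH2:6][C@:3]1(C)S(C)(=O)=O`.

The step drawn here, read from left to right, is a 1,3-dipolar cycloaddition of a nitrile oxide to an alkene.

Which bonds must form? Two bonds form, C5-C3 and O9-C6, and C3-C6 drops to a single bond. You can trace the new ring of five atoms in the product: C5, N1, O9, C6 and C3.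

How high should the barrier be? The forecaster started from the barriers of simple alkenes. The forecaster judged that this alkene would climb above them because the quaternary centre at C3 adds cost at the forming C5-C3 bond. The sulfonyl group should lower the alkene's orbital energies and win back part of that cost.

And what should the step release? The forecaster reasoned that trading the alkene pi bond and the nitrile oxide triple bond for two sigma bonds and a carbon-nitrogen double bond would release energy. It expected a strongly exothermic step, with the quaternary centre at C3 costing a share of that gain.

Now you need a convention for the numbers. Unless the sentence names something else, read every energy as electronic energy at ωB97M-V/def2-TZVP on geometries from B3LYP-D3(BJ)/def2-SVP in the gas phase and every barrier as measured from the separated molecules.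

So how high is the saddle point? The calculation finds a barrier that comes to 9.7 kcal/mol in electronic energy above the separated molecules at ωB97M-V/def2-TZVP//B3LYP-D3(BJ)/def2-SVP in the gas phase. The blind forecast of 15.0 kcal/mol for the barrier in electronic energy above the separated molecules at ωB97M-V/def2-TZVP//B3LYP-D3(BJ)/def2-SVP in the gas phase proved 5.3 kcal/mol too high.

That is one barrier of several, so walk along the kinds of energy. Zero-point energy comes in with a barrier that comes to 10.9 kcal/mol in electronic energy with zero-point energy above the separated molecules at ωB97M-V/def2-TZVP//B3LYP-D3(BJ)/def2-SVP in the gas phase. Enthalpy gives a barrier that comes to 10.2 kcal/mol in enthalpy above the separated molecules at ωB97M-V/def2-TZVP//B3LYP-D3(BJ)/def2-SVP in the gas phase.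

What is the free energy of activation? It is the height of the transition state with the thermal motions of the molecules counted in, and it is the quantity that enters a rate constant.

The harmonic treatment gives a barrier that comes to 24.7 kcal/mol in free energy (harmonic, 1 atm) above the separated molecules at ωB97M-V/def2-TZVP//B3LYP-D3(BJ)/def2-SVP in the gas phase. The low modes get their own treatment in a barrier that comes to 24.8 kcal/mol in free energy (low modes after Grimme, 1 atm) above the separated molecules at ωB97M-V/def2-TZVP//B3LYP-D3(BJ)/def2-SVP in the gas phase. Change the standard state and the harmonic figure becomes a barrier that comes to 22.8 kcal/mol in free energy (harmonic, 1 M) above the separated molecules at ωB97M-V/def2-TZVP//B3LYP-D3(BJ)/def2-SVP in the gas phase. The same change to the low-mode figure gives a barrier that comes to 22.9 kcal/mol in free energy (low modes after Grimme, 1 M) above the separated molecules at ωB97M-V/def2-TZVP//B3LYP-D3(BJ)/def2-SVP in the gas phase.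

Where does the step lead? The path ends with a -37.1 kcal/mol reaction energy in electronic energy between the minima at the two ends of the path at ωB97M-V/def2-TZVP//B3LYP-D3(BJ)/def2-SVP in the gas phase. The same path shows a -29.7 kcal/mol reaction energy in electronic energy between the minima at the two ends of the path at B3LYP-D3(BJ)/def2-SVP in the gas phase. The separate molecules give a -49.9 kcal/mol reaction energy in electronic energy between the separate, relaxed molecules of the two sides at ωB97M-V/def2-TZVP//B3LYP-D3(BJ)/def2-SVP in the gas phase. The blind forecast of -40.0 kcal/mol for the reaction energy in electronic energy between the separate, relaxed molecules of the two sides at ωB97M-V/def2-TZVP//B3LYP-D3(BJ)/def2-SVP in the gas phase proved 9.9 kcal/mol too high.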